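Student: For `C[c:7]1[n:10][n:9][cH:5][n:2][n:11]1.c1csc([C:6]#[CH:4])c1>>C[C@:7]12[N:10]=[N:9][C@H:5]([N:2]=[N:11]1)[C:6](c1cccs1)=[CH:4]2`, how far apart do the step's two reaction energies lie, and what margin do I keep on a further step?

Tutor: Start with what sits at the reacting atoms. In `C[c:7]1[n:10][n:9][cH:5][n:2][n:11]1`, C7 carries a methyl group and C5 carries a hydrogen; in `[CH:4]#[C:6]c1cccs1`, C6 carries a thiophene ring and C4 carries a hydrogen. As drawn, from left to right, this step is a Diels-Alder reaction of an azine with an alkyne.

The azine is a ring of six atoms: four nitrogens and two carbons. Its nitrogens stand in two adjacent pairs, N10 and N9 on one path between C7 and C5, N11 and N2 on the other. The alkyne has its triple bond between C4 and C6, with C4 as the terminal carbon.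

The product side holds one molecule, `C[C@:7]12[CH:4]=[C:6](c3cccs3)[C@H:5]([N:9]=[N:10]1)[N:2]=[N:11]2`. Two bonds form: C7-C4 joins the methyl-bearing carbon to the hydrogen-bearing end of the alkyne, and C5-C6 joins the hydrogen-bearing ring carbon to the thiophene-bearing end. No connection between atoms is gone. C7 and C5 are now the bridgeheads of a bicyclic cage with three bridges of two atoms each: N10-N9, N11-N2 and C4-C6. C7-N10, C7-N11, N9-C5 and N2-C5 each drop to a single bond. N10-N9 and N11-N2 each rise to a double bond. C4-C6 drops to a double bond.

Everything here is at B3LYP-D3(BJ)/def2-SVP in the gas phase, the geometries and harmonic frequencies too; the class is one in which two molecules become one; both reaction energies are differences between the separate, relaxed molecules of the two sides, product side less reactant side; each species counts as an ideal gas at 1 atm, 298.15 K; what is called the entropy term is minus the temperature times the change of entropy: plus where entropy is lost, minus where it is gained. This step's reaction energy: -40.4 kcal/mol in electronic energy, -22.9 kcal/mol in free energy; the correction is +17.5 kcal/mol. The entropy term alone comes to +15.2 kcal/mol: the product is one molecule where two moved and turned freely, and that motion is now vibration; zero-point energy and thermal enthalpy make up the other +2.3 kcal/mol of the correction. For the 30,148 computed steps of whatever class in which two molecules become one, the largest with 28 non-hydrogen atoms, the middle one of the corrections is +18.1 kcal/mol; four in five stay between +16.0 kcal/mol and +19.8 kcal/mol; where no class is known, the rule by the count of molecules serves: add 18.1 kcal/mol to the electronic reaction energy and keep a margin of 2.1 kcal/mol. That margin comes from the classes counted, most of them cycloadditions, and does not hold for every class: many steps that join two molecules add only about 15 kcal/mol. In this class by itself 182 steps are counted: a median correction of +17.7 kcal/mol, with four in five from +15.7 kcal/mol to +19.3 kcal/mol; this step lies inside that range. The reaction energy in free energy of a further step of this class is estimated as its electronic reaction energy plus 17.7 kcal/mol, the margin being 2.0 kcal/mol (how far that range reaches from its median: at least four in five of the counted steps stay within that margin); both margins are on the correction between the two kinds of energy, neither on the level's own error. For this step the estimate by the count of molecules is -22.3 kcal/mol, the computed value -22.9 kcal/mol: 0.6 kcal/mol away, inside the count's margin of 2.1 kcal/mol. By the class's median, -40.4 kcal/mol plus 17.7 kcal/mol, the estimate for this step is -22.7 kcal/mol: a gap of 0.2 kcal/mol to the computed -22.9 kcal/mol, inside the class's margin of 2.0 kcal/mol; here the class's rule comes nearer.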